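`O=[c:9]1[o:4][n:6][c:3](-[c:1]2ccc(-c3cccc(F)c3)nc2)[o:8]1`

The reactant is a ring of five atoms, C9, O4, N6, C3 and O8, and each of its two carbons bears one group outside the ring. C9 carries a carbonyl oxygen and stands between the two ring oxygens, O4 and O8. C3 carries, through C1, a second ring of six atoms that holds one nitrogen, and C3 stands between N6 and O8. O4 and N6 are joined to each other, and N6-O4 is the only link between nitrogen and oxygen in the five-atom ring. C1 is a carbon of the six-atom ring with one carbon between it and the ring nitrogen. The six-atom ring also bears a fluorophenyl group on the carbon next to its nitrogen, and no bond of that group changes.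

What does the step make of the five-atom ring? As drawn, the reaction is `O=[c:9]1[o:4][n:6][c:3](-[c:1]2ccc(-c3cccc(F)c3)nc2)[o:8]1>>O=[C:9]=[O:4].Fc1cccc(-c2cc[c:1]([N:6]=[C:3]=[O:8])cn2)c1`. The ring comes apart into two molecules. Carbon dioxide, `O=[C:9]=[O:4]`, takes C9, O4 and the carbonyl oxygen. The isocyanate `[O:8]=[C:3]=[N:6][c:1]1ccc(-c2cccc(F)c2)nc1` takes N6, C3, O8 and the whole six-atom ring with its fluorophenyl group.

Which bonds have to change for that? Three bonds break: N6-O4 and C9-O8 inside the five-atom ring, and C1-C3, which ties that ring to the six-atom ring. One bond forms, C1-N6. C1 stays in the six-atom ring, so N6 ends up standing directly on that ring, with C3 now next along the chain. O8 parts from C9 and remains on C3 as a terminal oxygen, and C3-O8 rises to a double bond. O4 parts from N6 and remains on C9, and O4-C9 rises to a double bond.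

How high is the barrier to this reorganisation, and how far does it differ from one setting to another?

No structure was relaxed in a solvent: each number there rests on single points at the gas-phase geometries and is set against the gas phase; energies are electronic, at B3LYP-D3(BJ)/def2-SVP, the barrier counted from the minimum at the reactant end of the path; 0.5 kcal/mol or less counts as about the same. The calculation gives this step a barrier of 41.7 kcal/mol in the gas phase. In the conductor-like model acetonitrile lowers the barrier by 0.2 kcal/mol and toluene lowers it by 0.1 kcal/mol: both count as about the same as in the gas phase. In SMD acetonitrile lowers the barrier by 0.4 kcal/mol and toluene lowers it by 0.1 kcal/mol: both count as about the same as in the gas phase. For each solvent the two continuum models, the conductor-like one and SMD, give barriers within 0.5 kcal/mol of each other.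

Where does the charge go along the path?

Charges are IAO charges. The labelled atoms are C1 of the six-atom ring and C3, O4, N6, O8 and C9 of the ring that opens; at them C1-N6 forms, C1-C3, N6-O4 and C9-O8 break, and C3-O8 and O4-C9 each rise to a double bond. The labelled atoms bear 0.34 e more charge, whatever its sign, at the transition state than at the reactant end of the path. Of every 100 steps computed alike whose labelled atoms bear over 0.10 e more charge, signs aside, at the transition state, acetonitrile in the conductor-like model lowers the barrier in 62, leaves it about the same in 21 and raises it in 17: this step is one of the 21 with about the same barrier; in SMD acetonitrile leaves this step's barrier about the same.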